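`C[C@:3](c1ccccc1)([CH2:9][CH:2]=[CH2:7])[CH:1]=[CH2:8]>>C/[C:3](c1ccccc1)=[CH:1]\[CH2:8][CH2:7][CH:2]=[CH2:9]`

`C[C@:3](O)([CH2:9][CH:2]=[CH2:7])[CH:1]=[CH2:8]>>C/[C:3](O)=[CH:1]\[CH2:8][CH2:7][CH:2]=[CH2:9]`

The pair shown is made of two reactions of a single class: from left to right as drawn, a Cope rearrangement each time.

The phenyl member and the hydroxy member involve the same six carbons: C3, C1, C8, C7, C2 and C9. On the left-hand side of each, C3 carries a methyl group, a vinyl arm of C1 and C8, and an allyl arm of C9, C2 and C7; C1-C8 and C7-C2 are the double bonds. The right-hand side of each is an open chain of those six carbons in the order C3, C1, C8, C7, C2, C9, with C9 as a methylene end. C7-C8 is the new bond between the two arms, and C9-C3 breaks. C3-C1 rises to a double bond, and so does C2-C9. C7-C2 drops to a single bond, and so does C1-C8. C3 is a drawn stereocentre on the left-hand side and an alkene carbon on the right-hand side. The one group that is changed stands on C3, an atom whose bonds change, on both sides: in the phenyl member a benzene ring bonded through one ring carbon, in the hydroxy member a hydroxyl group bonded through its oxygen.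

What is compared throughout is the reaction energy at B3LYP-D3(BJ)/def2-SVP in the gas phase; for both members the reaction energy is taken between the reactant and the product, each at its lowest located minimum, right-hand side less left-hand side; structures are not part of the comparison: reactants and products are those of B3LYP-D3(BJ)/def2-SVP, and so are the harmonic frequencies; two reaction energies within 1.0 kcal/mol of each other are too close to call; otherwise the more negative one is named as the lower; zero-point correction means adding, for each molecule, the energy that its harmonic vibrations keep at absolute zero.

Taken in electronic energy, the reaction energy is -5.8 kcal/mol in the phenyl member's case and -3.8 kcal/mol in the hydroxy member's; the phenyl member's reaction energy is the lower of the two, by 2.0 kcal/mol.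

The phenyl member's reaction energy in the zero-point-corrected energy amounts to -5.6 kcal/mol, the hydroxy member's to -3.5 kcal/mol: a difference of 2.1 kcal/mol, and the phenyl member lies lower.

Subtracting the phenyl member's reaction energy from the hydroxy member's gives the energy of a formal exchange: the hydroxy member's reaction forwards, the phenyl member's backwards.

As the kind of energy changes, the phenyl member's reaction energy shifts by +0.2 kcal/mol, the hydroxy member's by +0.3 kcal/mol; the difference between the two changes by 0.1 kcal/mol, from +2.0 kcal/mol to +2.1 kcal/mol.

In this class, where 218 pairs of 172 reactions are counted, a pair's difference changes by a median of 0.2 kcal/mol, against 0.4 kcal/mol for a reaction energy alone, both as sizes; in eight pairs out of ten the change is 0.4 kcal/mol or less; for the 157 pairs that can be ranked in electronic energy, the ranking in the zero-point-corrected energy is the same in 149, reversed in none and too close to call in 8; this pair is part of that count.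

In the case of one more pair from this class, take the difference in the zero-point-corrected energy to be its value in electronic energy: within 0.4 kcal/mol of that value eight times out of ten; the ranking is kept in 149 of 157 ranked pairs; for a single reaction energy the median shift is 0.4 kcal/mol, two times the difference's 0.2 kcal/mol or more; agreement between the two settings is counted; the accuracy of the harmonic treatment is a separate matter.

Carried over unchanged, this pair's difference would be off by 0.1 kcal/mol, within the 0.4 kcal/mol allowed; in electronic energy as in the zero-point-corrected energy, the lower reaction energy belongs to the phenyl member.

How often such an estimate holds was counted on some computed cases of the class; for further cases it may hold less often.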